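The question: what has to happen to the bonds in `O=[C:1]1[CH2:2][C@@H:8](c2cccc(Cl)c2)[O:5]1>>O=[C:1]=[O:5].Clc1cccc([CH:8]=[CH2:2])c1`, and how high is the barrier of this step?

Two bonds break, C2-C1 and C8-O5. No bond forms between atoms that were apart; what is made is double-bond character, as C2-C8 rises to a double bond and O5-C1 rises to a double bond.

The reactant is a four-membered lactone. Its ring as drawn has four atoms: the carbonyl carbon C1, the methylene carbon C2, the benzylic carbon C8 and the ring oxygen O5. Going round it, C1 is joined to C2, C2 to C8, C8 to O5, and O5 to C1. C1 also carries the carbonyl oxygen, which stays doubly bonded throughout and ends up as the second oxygen of carbon dioxide. C8 carries one hydrogen and the aryl ring, a phenyl group with a chlorine meta to the point of attachment.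

The two bonds that break lie opposite each other in the ring, so the ring splits into two fragments of two ring atoms each. One fragment is C1 with O5 and the carbonyl oxygen, and that is carbon dioxide, with C1 doubly bonded to both oxygens. The other is C2 with C8, and that is the alkene, a terminal methylene at C2 joined to C8, which keeps its hydrogen and the aryl ring. No hydrogen moves: C2 has two hydrogens in the reactant and in the alkene, and C8 has one in both. The chlorophenyl ring passes through unchanged. C8 is the only stereocentre of the reactant, and the alkene has none. Reactant and both products are neutral as drawn, with no formal charge on any atom. One molecule goes in and two come out, all in the same step. The open matter is the height of the barrier.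

Each number in a solvent rests on single points at the gas-phase geometries, in electronic energy at B3LYP-D3(BJ)/def2-SVP, and is set against the gas phase; the barrier is counted from the minimum at the reactant end of the path; up to 0.5 kcal/mol counts as about the same.

For this loss of carbon dioxide the calculation finds a barrier of 33.0 kcal/mol in the gas phase.

In acetonitrile the conductor-like model lowers the barrier by 5.4 kcal/mol and SMD lowers it by 4.7 kcal/mol.

In toluene the conductor-like model lowers the barrier by 2.8 kcal/mol and SMD lowers it by 2.2 kcal/mol.

In the conductor-like model the barrier comes out 2.6 kcal/mol lower in acetonitrile than in toluene.

By charge is meant the IAO charge.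

The labelled atoms are, as drawn, the carbonyl carbon C1, the methylene carbon C2, the aryl-bearing carbon C8 and the ring oxygen O5, and at them C2-C1 and C8-O5 break, C2-C8 rises to a double bond and O5-C1 rises to a double bond.

At the transition state the labelled atoms bear 0.23 e more charge, signs aside, than at the reactant end of the path.

In every 100 steps computed alike whose labelled atoms bear over 0.10 e more charge, signs aside, at the transition state, acetonitrile in the conductor-like model lowers the barrier in 64, raises it in 16 and leaves it about the same in 20: this step belongs to the 64 with the lower barrier; in SMD acetonitrile lowers this step's barrier.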